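The one bond that has to break in `C[C:3]1(C)[O:9][CH:5]=[C:8]1Cl>>C[C:3](C)=[C:8](Cl)[CH:5]=[O:9]` is O9-C3, and no new pair of atoms gets joined. That is not the whole of the bookkeeping, though, so let us go round the ring on the board. O9-C5 rises to a double bond, C8-C3 rises to a double bond, and C5-C8 drops to a single bond. Every bond of the ring changes in the drawing, then, and the open chain of `CC(C)=C(Cl)C=O` is what remains.

Now let us see what sits on these atoms. The reactant `C[C:3]1(C)[O:9][CH:5]=[C:8]1Cl` is a four-membered ring. C3 carries two methyl groups, C8 carries the chlorine atom, and C5 carries one hydrogen. O9 is joined to C3 and C5, and C8 is joined to C3 and C5, with the double bond of the reactant between C5 and C8.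

The step drawn here, read from left to right, is a four-electron ring opening of a 2H-oxete.

That leaves us with some open questions. How far does O9-C3 stretch on the way to the saddle point? When it has stretched that far, how much of the new bonding is in place around the ring? Does C8-C3 gain double-bond character at the same pace as O9-C5? And where does the charge go as the ring opens?

Let us take the stretch to begin with. The path carries us from O9-C3 measuring 1.49 Å at the reactant end of the path to O9-C3 measuring 2.07 Å at the transition state, and the saddle point has a single imaginary frequency of 516i cm-1.

To go from lengths to bonding we need a common measure, and here the charges are IAO charges and the bond orders are of Wiberg's kind, in the IAO basis, at B3LYP-D3(BJ)/def2-SVP. O9-C3 stands at 55% of its change in bond order at the transition state, with a bond order of 0.43 for O9-C3. Around the rest of the ring, the same geometry has a bond order of 1.37 for O9-C5, a bond order of 1.16 for C8-C3 and a bond order of 1.49 for C5-C8. This is a central transition state, and the path runs in one stage.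

What about the two ends of the bond that opens? On the oxygen side we compare a charge of -0.38 e on O9 at the reactant end of the path with a charge of -0.46 e on O9 at the transition state. On the carbon side we compare a charge of 0.25 e on C3 at the reactant end of the path with a charge of 0.26 e on C3 at the transition state.

So how high is the climb to this saddle point? Energies are given in electronic energy at ωB97M-V/def2-TZVP//B3LYP-D3(BJ)/def2-SVP in the gas phase, unless something else is named, and a barrier is counted from the minimum at the reactant end of the path. The calculation gives a barrier of 28.5 kcal/mol in electronic energy above the minimum at the reactant end of the path at ωB97M-V/def2-TZVP//B3LYP-D3(BJ)/def2-SVP in the gas phase.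

And where does the step end, once the ring is open? The path closes on a -21.9 kcal/mol reaction energy in electronic energy between the minima at the two ends of the path at ωB97M-V/def2-TZVP//B3LYP-D3(BJ)/def2-SVP in the gas phase.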